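The exam question: what barrier does the step `[H]/N=[CH:5]\[C@@H:1](C)[CH:3]=O>>C[CH:1]=[C:3]=O.N=[CH2:5]` have, and what does the top of that barrier look like?

The forecaster could see the structures, the bonds that change, the level and the medium, and it could see no number of the calculation. The drawing comes first. The reactant has a chain of three carbons: the imine carbon C5, the central carbon C1 with its methyl group, and the aldehyde carbon C3 with its hydrogen H3. C3-H3 breaks, C5-H3 forms and C1-C5 breaks, while C1-C3 rises to a double bond. The fragments are `C[CH:1]=[C:3]=O` and `[CH2:5]=N`. The reacting atoms H3, C3, C1 and C5 form a ring of four atoms. The imine nitrogen stays outside that ring, and H3 goes to the near carbon of the imine.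

From these structures the forecaster reasoned that this would be a concerted fragmentation. It thought the four-center transfer would suffer from poor orbital overlap along the breaking and forming bonds. The forecaster also expected the step to be uphill. It reasoned that a carbon-carbon single bond and an aldehyde carbon-hydrogen bond, which it mistook for a strong one but which is among the weaker carbon-hydrogen bonds, would be exchanged for a carbon-hydrogen bond on the imine carbon and the extra pi character of a ketene. It judged that the barrier would lie in the range of concerted four-center eliminations. It concluded that the transition state should be late because the step should be uphill and the hydrogen should cross a tight ring. At that point C1-C5 should be well stretched and C5-H3 should be largely formed.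

The calculation takes over with the height of the barrier. As the convention for the energies, barriers are counted from the minimum at the reactant end of the path; unless something else is named they are given in electronic energy, in the gas phase, at ωB97M-V/def2-TZVP//B3LYP-D3(BJ)/def2-SVP. The summit can be read at three levels. With the saddle point and the minima on both sides kept as optimised at B3LYP-D3(BJ)/def2-SVP, the barrier in electronic energy above the minimum at the reactant end of the path in the gas phase comes to 72.7 kcal/mol at B3LYP-D3(BJ)/def2-SVP, 79.3 kcal/mol at M06-2X/def2-TZVP and 80.3 kcal/mol at ωB97M-V/def2-TZVP. The blind forecast of 72.0 kcal/mol for the barrier in electronic energy above the minimum at the reactant end of the path at ωB97M-V/def2-TZVP//B3LYP-D3(BJ)/def2-SVP in the gas phase lies 8.3 kcal/mol under the calculated value.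

The geometry comes next, beginning with the bond between the two fragments. The path opens with C1-C5 measuring 1.52 Å at the reactant end of the path. The optimised structure at the summit then has C1-C5 measuring 2.47 Å at the transition state. The forecast of 2.15 Å for C1-C5 is 0.32 Å shorter than the calculated value.

The bond that H3 is heading for is the next one to read. The path closes with C5-H3 measuring 1.11 Å at the product end of the path. The same bond appears in the saddle structure as C5-H3 measuring 1.56 Å at the transition state. The forecast of 1.40 Å for C5-H3 is 0.16 Å shorter than the calculated value.

The old bond on the aldehyde carbon opens the path with C3-H3 measuring 1.12 Å at the reactant end of the path and reaches C3-H3 measuring 1.23 Å at the transition state.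

Lengths now give way to the bonding itself. The bond orders are of Wiberg's kind, in the IAO basis and the charges are IAO charges, at B3LYP-D3(BJ)/def2-SVP. The three bonds that form or break carry a bond order of 0.26 for C5-H3 at the transition state, a bond order of 0.60 for C3-H3 and a bond order of 0.25 for C1-C5. The remaining bond on the list shows a bond order of 1.37 for C1-C3.

For the migrating hydrogen, the path opens with H3 with a charge of 0.09 e at the reactant end of the path and continues with H3 with a charge of 0.10 e at the transition state. For the central carbon, the corresponding pair is C1 with a charge of -0.18 e at the reactant end of the path and C1 with a charge of -0.22 e at the transition state.

Measured against the full change, C1-C5 has made 75% of its change in bond order. For the two bonds of the hydrogen, C5-H3 has made 28% of its change in bond order, and C3-H3 has made 34% of its change in bond order. The three forming and breaking bonds have made 45% of their change in bond order on average, with a synchronicity of 0.68 at the transition state. At the transition state, C5-H3 is less advanced than C1-C5, and at the transition state, C3-H3 is less advanced than C1-C5. Along the path C5-H3 lags behind C1-C5, and along the path C1-C5 changes before C3-H3. The path runs in one stage.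

As for the look of the summit, the blind forecast that the transition state would be late does not hold: the transition state is central.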